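Notes to self on one step: `C[N:3]=[CH2:7].CN[C:1](=[NH:2])[NH:5]C>>C[N:3]([CH3:7])[NH:5]C.CN[C:1]#[N:2]`.

On seeing these structures the forecaster thought that N3 would attack N5 as a nucleophile. It reasoned that two nitrogens carrying lone pairs should make that bond only at a cost. The forecaster argued that breaking N5-C1 would sacrifice the delocalised framework of the guanidine core. It pictured C1 then pulling electrons from N2 into a triple bond. The forecaster assumed that H2 would have to shift from N2 to C7 in the same step. The forecaster judged that trading a strong carbon-nitrogen bond for a weak nitrogen-nitrogen bond should give a late transition state. It expected a short, substantially formed N3-N5 bond and a considerably stretched N5-C1 bond at that point. The forecaster reasoned that all these costs should show up in the barrier.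

Back to the drawing before any numbers. Partner A is `CN[C:1](=[NH:2])[NH:5]C`, which bears C1, N2, N5 and H2, and partner B is `[CH2:7]=[N:3]C`, which bears N3 and C7. Carbon C1 carries three nitrogens: N2, N5 and a further methylamino nitrogen. N3 carries a methyl group and is doubly bonded to C7. Two bonds form, C7-H2 and N3-N5. Two break, H2-N2 and N5-C1. In the products C1 and N2 are joined by a triple bond, C7 and N3 by a single bond, and C7 has become a methyl group on N3. The reacting atoms form a ring of six atoms at the transition state, running N5, C1, N2, H2, C7, N3. The path has a single stage.

Start with the new bond between the two nitrogens. The optimised geometry has N3-N5 at 1.84 Å at the transition state, against N3-N5 at 1.42 Å at the product end of the path. The blind forecast of 1.75 Å for N3-N5 at the transition state was 0.09 Å too short, which counts as a hit.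

Next comes the carbon-nitrogen bond that breaks in the core. The path starts with N5-C1 at 1.39 Å at the reactant end of the path and reaches N5-C1 at 1.49 Å at the transition state. The forecast of 1.95 Å for N5-C1 was 0.46 Å too long.

Then the hydrogen, which travels from one heavy atom to another. On the nitrogen side the path goes from H2-N2 at 1.02 Å at the reactant end of the path to H2-N2 at 1.55 Å at the transition state. On the carbon side the saddle point has C7-H2 at 1.20 Å, against C7-H2 at 1.11 Å at the product end of the path.

How far has each bond come? A note for later me: the charges are IAO charges and the bond orders are of Wiberg's kind, in the IAO basis, at B3LYP-D3(BJ)/def2-SVP. The two forming bonds show a C7-H2 bond order of 0.67 at the transition state and an N3-N5 bond order of 0.59. The two breaking bonds show an H2-N2 bond order of 0.24 and an N5-C1 bond order of 0.91. The two bonds that change in order show a C1-N2 bond order of 1.99 and a C7-N3 bond order of 1.17. As progress, C7-H2 stands at 71% of its change in bond order, and N3-N5 stands at 59% of its change in bond order. Likewise H2-N2 stands at 75% of its change in bond order, and N5-C1 stands at 19% of its change in bond order. On average the four forming and breaking bonds stand at 56% of their change in bond order, with a synchronicity of 0.78 at the transition state. The blind forecast that the transition state would be late does not hold: this is a central transition state. Along the path N5-C1 lags behind N3-N5, and along the path N5-C1 lags behind H2-N2.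

Now the electrons between the two molecules. The frontier levels on offer include the HOMO of partner A at -5.9 eV at B3LYP-D3(BJ)/def2-SVP and the LUMO of partner B at -0.3 eV at B3LYP-D3(BJ)/def2-SVP. The gap from the HOMO of partner A to the LUMO of partner B at B3LYP-D3(BJ)/def2-SVP, 5.6 eV, is smaller than the gap from the HOMO of partner B to the LUMO of partner A at B3LYP-D3(BJ)/def2-SVP, 8.1 eV. Which way does charge go at the saddle point? Partner A has given up 0.12 e of charge at the transition state, and partner B has taken up 0.12 e of charge at the transition state.

Last comes the cost of the whole thing. Second note to self: the level is M06-2X/def2-TZVP//B3LYP-D3(BJ)/def2-SVP in the gas phase and the energies are given in electronic energy, unless something else is named; a barrier is counted from the complex of the two partners. What do the two molecules pay to reach this shape? The electronic distortion energy of partner A at B3LYP-D3(BJ)/def2-SVP in the gas phase, 85.7 kcal/mol, is larger than that of partner B, 30.7 kcal/mol. Set against that bill stands an electronic interaction energy of -35.3 kcal/mol between the two distorted partners at the transition state at B3LYP-D3(BJ)/def2-SVP in the gas phase. The 85.7 kcal/mol of electronic energy to distort partner A, the 30.7 kcal/mol of electronic energy to distort partner B and the electronic interaction energy of -35.3 kcal/mol between them add up to the barrier of 81.1 kcal/mol in electronic energy above the separated molecules at B3LYP-D3(BJ)/def2-SVP in the gas phase.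

For the height of the step itself, the calculation gives a barrier in electronic energy above the complex of the two partners at M06-2X/def2-TZVP//B3LYP-D3(BJ)/def2-SVP in the gas phase that comes to 88.9 kcal/mol. The blind forecast of 58.0 kcal/mol for the barrier in electronic energy above the complex of the two partners at M06-2X/def2-TZVP//B3LYP-D3(BJ)/def2-SVP in the gas phase was 30.9 kcal/mol too low.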